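`CC(=O)[CH:3]=[N+:4]=[N-:6].c1coc([C:9]#[CH:1])n1>>CC(=O)[C@@H:3]1[N:4]=[N:6][C:9](c2ncco2)=[CH:1]1`

`COC(=O)[CH:3]=[N+:4]=[N-:6].c1coc([C:9]#[CH:1])n1>>COC(=O)[C@H:3]1[N:4]=[N:6][C:9](c2ncco2)=[CH:1]1`

The pair shown is made of two reactions of a single class: each time, from left to right as drawn, a 1,3-dipolar cycloaddition of a diazo compound to an alkyne.

The two structures differ at one position: C3 carries an acetyl group in the acetyl member and a methoxycarbonyl group in the methoxycarbonyl member. In each member the left-hand side holds two separate molecules. One is a diazo compound, its chain C3, N4 and N6 drawn with a positive formal charge on N4 and a negative one on N6. The other is an oxazole with a terminal alkyne on the ring carbon between nitrogen and oxygen; C9 is the alkyne carbon attached to that ring, and C1 is the terminal one. The right-hand side holds one molecule, in which C3, N4, N6, C9 and C1 make up a five-membered ring. C3-C1 is a new bond, and N6-C9 is a new bond. C3-N4 drops to a single bond, and C1-C9 drops to a double bond. The formal charges on N4 and N6 are gone, and no two atoms bonded on the left-hand side stand unbonded on the right-hand side. The changed group sits directly on C3, an atom whose bonds change: on the diazo carbon on the left-hand side, on a ring carbon on the right-hand side.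

Which member has the lower, that is the more negative, reaction energy is said only for differences above 1.0 kcal/mol; the structures of reactants and products were optimised once, at B3LYP-D3(BJ)/def2-SVP, and both levels use them; one definition serves both members: right-hand side less left-hand side, taken between the separate, relaxed molecules of the two sides; the reaction energies compared are electronic ones, for the gas phase.

For the reaction energy at B3LYP-D3(BJ)/def2-SVP the calculation returns -48.4 kcal/mol for the acetyl member and -47.4 kcal/mol for the methoxycarbonyl member: too close to call, the difference being 1.0 kcal/mol.

The reaction energies at ωB97M-V/def2-TZVP are -51.4 kcal/mol (the acetyl member) and -50.2 kcal/mol (the methoxycarbonyl member); the difference comes to 1.2 kcal/mol, and the lower value belongs to the acetyl member.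

The difference, the methoxycarbonyl member's reaction energy less the acetyl member's, is what a formal exchange would cost or give: the methoxycarbonyl member's reaction forwards together with the acetyl member's backwards.

The acetyl member's reaction energy shifts by -3.0 kcal/mol between B3LYP-D3(BJ)/def2-SVP and ωB97M-V/def2-TZVP; the methoxycarbonyl member's shifts by -2.8 kcal/mol; with its sign, the difference is +1.0 kcal/mol before and +1.2 kcal/mol after the change, 0.2 kcal/mol apart.

Within the class (329 counted pairs from 315 reactions), a pair's difference changes by a median of 0.5 kcal/mol, against 2.5 kcal/mol for a reaction energy alone, both as sizes; in eight pairs out of ten the change is 1.6 kcal/mol or less; for the 261 pairs that can be ranked at B3LYP-D3(BJ)/def2-SVP, the ranking at ωB97M-V/def2-TZVP is the same in 236, reversed in 6 and too close to call in 19; this pair is one of the pairs counted for the class.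

If a pair is a new one of this class, carry the difference at B3LYP-D3(BJ)/def2-SVP over unchanged; eight times out of ten the difference at ωB97M-V/def2-TZVP lies within 1.6 kcal/mol of that; of the 261 ranked pairs the ranking survives in 236; a difference changes by 0.5 kcal/mol in the median, a reaction energy on its own shifts by 2.5 kcal/mol: at least twice as much; what is measured is the change of level, not the error of either level.

The rule, applied to this pair, misses by 0.2 kcal/mol, within the 1.6 kcal/mol allowed; the call is too close at B3LYP-D3(BJ)/def2-SVP; at ωB97M-V/def2-TZVP the lower reaction energy belongs to the acetyl member.

How often such an estimate holds was counted on some computed cases of the class; for further cases it may hold less often.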